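Every bond stays where it is through this step, and the first and last structures are drawn alike. Here is the molecule: `c12ccccc1c(COc1ccc(S(=O)(N(C)C3(C(=O)[NH:7]O)[CH2:3][N:2]([CH2:4]3)[C:6](=[O:5])[CH:1](C)C)=O)cc1)cc(n2)C`. A neural network potential named OrbMol v2 produced coordinates and energies.

Walk along it with me. A methylquinoline carries a methyleneoxy link to a benzene ring, and that ring carries a sulfonyl group. The sulfur holds a nitrogen with one methyl group, and this nitrogen sits on a carbon of a four-membered ring. That same ring carbon carries a hydroxamic acid, whose nitrogen holds H7. Across the ring stands N2, bonded to the methylene carbons C3 and C4. N2 also holds the carbonyl carbon C6, and C6 holds O5 and C1, the central carbon of an isopropyl group.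

The motion is a rotation about the bond from carbon to nitrogen of a tertiary amide. Your axis is C6-N2, with O5 and C1 on one end and the ring on the other. C4 and C3 are alike in the drawing, so any gap between the ends comes from the shape of the rest.

The drawing leaves you some questions. Which ring carbon keeps company with O5? The side of O5 is held by C4 at the outset and by C3 at the finish. How do the torsions run? The torsion angle O5-C6-N2-C4 passes from about -20° at the outset to -47° at the top and to about -135° at the finish. At the top the torsion O5-C6-N2-C3 comes to 56°; it is about -150° at the outset and about -15° at the finish. And where do the ring carbons stand midway? At the top C4 and C3 straddle the carbonyl plane and lean toward O5.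

What happens along the axis itself? C6-N2 is 1.38 Å at the outset, 1.43 Å at the top and 1.37 Å at the finish. And the bonds around C6? At the top C6-O5 reads 1.21 Å; it is 1.21 Å at the outset and 1.22 Å at the finish. C6-C1 runs from 1.52 Å through 1.50 Å at the top to 1.52 Å. Does the isopropyl group simply ride along? C6-C1 turns as well on the way.

Now look at N2. Does it fold as the carbonyl swings past? The total of the bond angles around N2 moves from 345° through about 320° at the top to 338°. Can H7, out on the hydroxamic acid, reach O5 across the ring? At the top H7···O5 stands at 1.9 Å; it is 4.1 Å at the outset and 2.1 Å at the finish.

OrbMol v2 imitates ωB97M-V in def2-TZVPD. Now turn to the energies, all read on one scale. Values are gas-phase electronic energy, counted from the first minimum. Going from the outset to the top takes a climb of 13.0 kcal/mol to the saddle point. The barrier comes from one initial conformer.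

Do the two ends sit level? End minus start is 0.2 kcal/mol, too little to call one the lower. Keep one further path in mind as you leave this step. Just one of the two paths over the top was computed.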